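Bonds for `CO[c:3]1o[cH:6][cH:8][cH:7]1.FC(F)(F)c1cccc([CH:2]=[O:9])c1>>CO[C@@:3]12O[C@@H:6]([CH:8]=[CH:7]1)[C@@H:2](c1cccc(C(F)(F)F)c1)[O:9]2`: C6-C2 and C3-O9 have to be made. Nothing is drawn as breaking outright, but C2-O9 drops to a single bond, C6-C8 and C7-C3 each drop to a single bond, and C8-C7 rises to a double bond. C3 carries the methoxy group and C6 is the other carbon beside the ring oxygen; C2 is the aldehyde carbon, on the ring with the trifluoromethyl group, and O9 is its oxygen. In the product C3 holds three oxygens: the methoxy oxygen, the old ring oxygen and O9. The step drawn here, read from left to right, is a hetero-Diels-Alder reaction of a diene with a heterodienophile. At the transition state the reacting atoms form a ring of six atoms, endo.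

Note to self: what is "the barrier" of this one saddle point? How high is it, in which kind of energy, and counted from where?

Conventions for these notes: the level is ωB97M-V/def2-TZVP//B3LYP-D3(BJ)/def2-SVP in the gas phase, the energies are given in electronic energy and a barrier is counted from the separated molecules, unless something else is named. Bare electronic energy leaves the saddle point with a barrier of 13.8 kcal/mol at ωB97M-V/def2-TZVP//B3LYP-D3(BJ)/def2-SVP in the gas phase, in electronic energy, above the separated molecules.

Now the ladder of energy kinds, one rung at a time. Zero-point energy is the vibrational energy that a molecule keeps even in its lowest state. With that term in, the saddle point carries a barrier of 15.0 kcal/mol at ωB97M-V/def2-TZVP//B3LYP-D3(BJ)/def2-SVP in the gas phase, in electronic energy with zero-point energy, above the separated molecules. Enthalpy is the next rung, with a barrier of 14.4 kcal/mol at ωB97M-V/def2-TZVP//B3LYP-D3(BJ)/def2-SVP in the gas phase, in enthalpy, above the separated molecules. Free energy comes next, at a barrier of 28.5 kcal/mol at ωB97M-V/def2-TZVP//B3LYP-D3(BJ)/def2-SVP in the gas phase, in free energy (harmonic, 1 atm), above the separated molecules. Treating the low modes differently brings a barrier of 29.5 kcal/mol at ωB97M-V/def2-TZVP//B3LYP-D3(BJ)/def2-SVP in the gas phase, in free energy (low modes after Grimme, 1 atm), above the separated molecules. The standard state is the last switch, and it leaves a barrier of 26.6 kcal/mol at ωB97M-V/def2-TZVP//B3LYP-D3(BJ)/def2-SVP in the gas phase, in free energy (harmonic, 1 M), above the separated molecules alongside a barrier of 27.6 kcal/mol at ωB97M-V/def2-TZVP//B3LYP-D3(BJ)/def2-SVP in the gas phase, in free energy (low modes after Grimme, 1 M), above the separated molecules.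

Everything on that ladder starts from the separated molecules. The two partners also form a complex, and that minimum at the reactant end of the path is a starting point of its own. From the complex, electronic energy shows a barrier of 20.6 kcal/mol at ωB97M-V/def2-TZVP//B3LYP-D3(BJ)/def2-SVP in the gas phase, in electronic energy, above the complex of the two partners. The same zero in low-mode free energy shows a barrier of 22.7 kcal/mol at ωB97M-V/def2-TZVP//B3LYP-D3(BJ)/def2-SVP in the gas phase, in free energy (low modes after Grimme, 1 atm), above the complex of the two partners. How far apart do the two zeros lie? Counted from the complex of the two partners the barrier in electronic energy at B3LYP-D3(BJ)/def2-SVP in the gas phase is 10.1 kcal/mol higher than counted from the separated molecules. One caution: in a basis of this size each partner borrows the other's basis functions once the two are close, which lowers the complex and the transition state by a few kcal/mol against the separated molecules (basis-set superposition).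

Now the other end of the path. The step has a reaction energy of 2.3 kcal/mol at ωB97M-V/def2-TZVP//B3LYP-D3(BJ)/def2-SVP in the gas phase, in electronic energy, between the minima at the two ends of the path. The geometry method has a reaction energy of 11.1 kcal/mol at B3LYP-D3(BJ)/def2-SVP in the gas phase, in electronic energy, between the minima at the two ends of the path.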